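`C[C:3](C)=[N+:9](C(F)F)[B-:5](F)(F)[CH2:1][CH:7]=[CH2:4]>>C[C:3](C)([CH2:4][CH:7]=[CH2:1])[N:9](C(F)F)[B:5](F)F`

`C[C:3](C)=[N+:9](C1CC1)[B-:5](F)(F)[CH2:1][CH:7]=[CH2:4]>>C[C:3](C)([CH2:4][CH:7]=[CH2:1])[N:9](C1CC1)[B:5](F)F`

Read from left to right, both reactions drawn here are of one class: each is a transfer of the allyl group from boron to the imine carbon within the adduct of an allylborane with an imine, over a ring of six, giving an aminoborane.

One group separates the two structures: N9 carries a difluoromethyl group in the difluoromethyl member and a cyclopropyl group in the cyclopropyl member. All else is common to both. Each reactant has a four-coordinate boron, B5, with a formal negative charge, bearing two fluorines and an allyl chain of C1, C7 and C4, joined through C1. B5 is also bonded to N9, which holds a formal positive charge and a double bond to C3, and C3 carries two methyl groups. In both reactions C4-C3 forms and C1-B5 breaks. Within the chain, C7-C1 rises to a double bond and C4-C7 drops to a single bond; N9-C3 also drops to a single bond. The atoms C3, C4, C7, C1, B5 and N9 make up the ring of reacting atoms. The changed group stands outside that ring, bonded directly to N9, a ring atom next to C3, where a bond forms, and next to B5, where a bond breaks. Each product is a neutral aminoborane: N9 is bonded to the varied group, to C3 and to B5, which is three-coordinate and keeps its two fluorines. C3 is a quaternary carbon bearing the two methyl groups and the chain through C4, which ends in the methylene C1.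

The two barriers have the same kind of zero: the reactant at its lowest located minimum; at 1.0 kcal/mol or less a gap counts as too close to call; no structure is optimised anew for either level: the geometries are those of B3LYP-D3(BJ)/def2-SVP; the kind of energy and the medium stay the same throughout: electronic energy, in the gas phase.

At B3LYP/def2-SVP the calculation gives 8.2 kcal/mol for the difluoromethyl member and 12.5 kcal/mol for the cyclopropyl member: the two lie 4.3 kcal/mol apart, and the difluoromethyl member has the lower barrier.

At B3LYP-D3(BJ)/def2-SVP, the difluoromethyl member has a barrier of 5.8 kcal/mol and the cyclopropyl member one of 10.0 kcal/mol; the difluoromethyl member's is the lower by 4.2 kcal/mol.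

From B3LYP/def2-SVP to B3LYP-D3(BJ)/def2-SVP the difluoromethyl member's barrier moves by -2.4 kcal/mol and the cyclopropyl member's by -2.5 kcal/mol; with its sign, as the cyclopropyl member's barrier less the difluoromethyl member's, the gap reads +4.3 kcal/mol and then +4.2 kcal/mol: a move of 0.1 kcal/mol.

For the 101 pairs counted in this class, which 97 reactions make up, the same change of level moves a barrier by 1.5 kcal/mol in the median and a pair's gap by 0.3 kcal/mol, sizes without sign; eight of ten gaps move by 1.1 kcal/mol or less; among the 73 pairs with a called gap at B3LYP/def2-SVP the order is the same at B3LYP-D3(BJ)/def2-SVP for 64, the other way round for none and too close to call for 9; the count takes in this pair too.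

If a further pair of this class is in question, the gap at B3LYP/def2-SVP stands for the gap at B3LYP-D3(BJ)/def2-SVP, give or take 1.1 kcal/mol in eight cases of ten; a single barrier is another matter: its median move, 1.5 kcal/mol, is at least twice the gap's, 0.3 kcal/mol; none of these numbers says how accurate either level is.

This pair's own move of the gap, 0.1 kcal/mol, lies within the 1.1 kcal/mol that covers eight cases of ten; the pair's order holds: the difluoromethyl member has the lower barrier at B3LYP/def2-SVP and at B3LYP-D3(BJ)/def2-SVP.

How often such an estimate holds was counted on some computed cases of the class; for further cases it may hold less often.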